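`O=c1o[cH:2][c:8](C(F)(F)F)[cH:6][cH:3]1.CS[C:7]#[CH:9]>>CS[C:7]1=[CH:9][C@@H:2]2OC(=O)[C@H:3]1[CH:6]=[C:8]2C(F)(F)F`

`O=c1o[cH:2][c:8](Cl)[cH:6][cH:3]1.CS[C:7]#[CH:9]>>CS[C:7]1=[CH:9][C@@H:2]2OC(=O)[C@H:3]1[CH:6]=[C:8]2Cl`

Taken from left to right as drawn, the one reaction is a Diels-Alder reaction of a 2-pyrone with an alkyne and so is the other.

The single change between the trifluoromethyl member and the chloro member is the group on C8: a trifluoromethyl group in the one, a chloro group in the other. On the left-hand side of each reaction stand two separate molecules. One is a six-membered pyrone ring, with C2 bonded to the ring oxygen, C3 bonded to the carbonyl carbon, and C6 and C8 completing the ring. The other is an alkyne whose carbon C7 carries a methylthio group and whose carbon C9 carries hydrogen. On the right-hand side stands one bicyclic molecule. It has two bonds that the left-hand side lacks, C3-C7 and C2-C9, and these make C2 and C3 the bridgeheads of three bridges: C9 and C7, C8 and C6, and the ring oxygen with the carbonyl carbon. No bond between two atoms is gone as drawn; what is gone is multiple bonding. C8-C2 drops to a single bond, C3-C6 drops to a single bond, C6-C8 rises to a double bond, and C7-C9, a triple bond on the left-hand side, is a double bond on the right-hand side. On both sides the changed group stands on C8, an atom whose own bonds to C2 and C6 change. C8 is next to C2, which takes a new bond, and C3, the other ring atom with a new bond, is two bonds away from C8, with C6 between.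

Lower means more negative or less positive, and a lower member is named only where the two differ by more than 1.0 kcal/mol; the reaction energies compared are electronic ones, for the gas phase; right-hand side less left-hand side, taken between the separate, relaxed molecules of the two sides: that is either member's reaction energy; the same structures, those optimised at B3LYP-D3(BJ)/def2-SVP, are used at both levels.

At B3LYP-D3(BJ)/def2-SVP the trifluoromethyl member shows a reaction energy of -42.2 kcal/mol, the chloro member one of -43.4 kcal/mol; the two differ by 1.2 kcal/mol, with the chloro member the lower.

The reaction energies at ωB97M-V/def2-TZVP are -43.3 kcal/mol (the trifluoromethyl member) and -44.8 kcal/mol (the chloro member); the difference comes to 1.5 kcal/mol, and the lower value belongs to the chloro member.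

The difference, the chloro member's reaction energy less the trifluoromethyl member's, is itself a reaction energy: that of a formal exchange, the chloro member's reaction run forwards and the trifluoromethyl member's run backwards.

The trifluoromethyl member's reaction energy shifts by -1.1 kcal/mol between B3LYP-D3(BJ)/def2-SVP and ωB97M-V/def2-TZVP; the chloro member's shifts by -1.4 kcal/mol; with its sign, the difference is -1.2 kcal/mol before and -1.5 kcal/mol after the change, 0.3 kcal/mol apart.

For this class the count runs over 533 pairs, which draw on 315 reactions: the median sizes are 1.9 kcal/mol for the shift of a reaction energy and 0.4 kcal/mol for the change of a difference; in eight pairs out of ten the change stays at 0.9 kcal/mol or less; for the 414 pairs that can be ranked at B3LYP-D3(BJ)/def2-SVP, the ranking at ωB97M-V/def2-TZVP is the same in 391, reversed in none and too close to call in 23; that count includes this pair.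

For one more pair from the class, estimate the difference at ωB97M-V/def2-TZVP by the one at B3LYP-D3(BJ)/def2-SVP; eight times out of ten the two lie within 0.9 kcal/mol; the lower member stays the lower in 391 of 414 pairs that can be ranked; the 0.4 kcal/mol of a difference compares with 1.9 kcal/mol for a reaction energy on its own: at least double; the counts compare one setting with the other and give no verdict on either level.

For this pair the rule is off by 0.3 kcal/mol, a miss within the 0.9 kcal/mol that covers eight pairs in ten; the ranking is the same both times: the chloro member lies lower at B3LYP-D3(BJ)/def2-SVP and at ωB97M-V/def2-TZVP.

How often such an estimate holds was counted on some computed cases of the class; for further cases it may hold less often.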